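`Cl[C@H:9]1[CH2:10][C@H:5]2[CH:4]=[CH:6][C@@H:7]1[CH:3]=[CH:1]2`

A chlorine atom and one hydrogen sit on C9, and two hydrogens sit on its neighbour C10, in the reaction `Cl[C@H:9]1[CH2:10][C@H:5]2[CH:4]=[CH:6][C@@H:7]1[CH:3]=[CH:1]2>>Cl[CH:9]=[CH2:10].[cH:5]1[cH:4][cH:6][cH:7][cH:3][cH:1]1`. The step drawn here, read from left to right, is a retro-Diels-Alder loss of an alkene from a bicyclooctadiene to an arene. The reactant has two bridgehead carbons, C5 and C7, and each bears one hydrogen. Three two-carbon bridges link these bridgeheads. In the first bridge, C4 is attached to C5, C6 is attached to C7, and a double bond joins C4 and C6. In the second, C1 is attached to C5, C3 is attached to C7, and a double bond joins C1 and C3. Each of these four alkene carbons bears one hydrogen. The third bridge is saturated: C10 is attached to C5, C9 is attached to C7, and a single bond joins C9 and C10. Chlorine is the one atom in the molecule that is neither carbon nor hydrogen, and the carbon-chlorine bond is unchanged between the two sides as drawn. Two bonds break, C5-C10 and C7-C9, and these are the two links between the saturated bridge and the bridgeheads. No bond forms between atoms that are separate in the reactant. C9-C10 rises to a double bond, which gives chloroethene, with chlorine and one hydrogen on C9 and two hydrogens on C10. The six-membered ring of C5, C4, C6, C7, C3 and C1 is the ring of benzene in the product. C5-C4, C5-C1, C6-C7 and C7-C3, drawn single in the reactant, gain double-bond character, and C4-C6 and C3-C1, drawn double in the reactant, are now ring bonds of the arene, where all six carbons are drawn alike and each bears one hydrogen. In this class one molecule passes through the saddle point; level, geometries and harmonic frequencies: B3LYP-D3(BJ)/def2-SVP, gas phase; both barriers count from the reactant at its lowest located minimum. Added here is the change in zero-point energy, the energy that a molecule's vibrations keep even at absolute zero. This reaction's barrier: 30.7 kcal/mol in electronic energy, 28.1 kcal/mol with zero-point energy; the correction is -2.6 kcal/mol. In the 113 reactions counted for this class the median correction is -2.7 kcal/mol, four in five from -3.0 kcal/mol to -2.5 kcal/mol. Among these reactions a correction of -2.7 kcal/mol brought the electronic barrier to the one with zero-point energy, within a margin of 0.3 kcal/mol, in at least four cases in five. 30.7 kcal/mol less 2.7 kcal/mol leaves 28.0 kcal/mol; computed: 28.1 kcal/mol; the gap, 0.1 kcal/mol, lies inside the margin.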